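The reaction `C[CH:6]=[N+:2]=[N-:7].CC(=O)c1ccc(C[C:8]#[CH:1])cc1>>CC(=O)c1ccc(C[C:8]2=[CH:1][C@H:6](C)[N:2]=[N:7]2)cc1` calls for two new bonds, C6-C1 and N7-C8. Nothing is broken outright in the drawing. Among the bonds already present, C6-N2 drops to a single bond, and C1-C8, drawn as a triple bond in the reactant, ends as a double bond.

One reactant, `C[CH:6]=[N+:2]=[N-:7]`, is a chain of three atoms. C6 bears a methyl group and one hydrogen and is doubly bonded to N2, which has the formal positive charge; N2 is doubly bonded to the terminal N7, which has the formal negative charge. The other reactant, `[CH:1]#[C:8]Cc1ccc(C(C)=O)cc1`, is an alkyne with a triple bond at the end of its chain. C1 bears one hydrogen, and C8 bears a methylene group that links it to a benzene ring with an acetyl group in the para position.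

The two ends of the chain, C6 and N7, are the atoms that take up the new bonds. C6 bonds to C1 and N7 bonds to C8, so a ring closes. The product `CC(=O)c1ccc(C[C:8]2=[CH:1][C@H:6](C)[N:2]=[N:7]2)cc1` carries a five-membered ring. Going round it, the atoms are C6, N2, N7, C8 and C1. C6 is now a stereocentre that keeps its methyl group and its hydrogen, and the methylene group on C8 links the ring to the benzene ring.

The step drawn here, read from left to right, is a 1,3-dipolar cycloaddition of a diazo compound to an alkyne.

Energies and bond orders are needed from here on. Unless something else is named, barriers are counted from the complex of the two partners and given in electronic energy, in the gas phase, at B3LYP-D3(BJ)/def2-SVP. Bond orders are Wiberg bond orders in the IAO basis.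

The atoms to watch are C6 with C1, and N7 with C8. 1% into the stretch of the path in which the bonds change, the electronic energy at B3LYP-D3(BJ)/def2-SVP in the gas phase stands at 11.3 kcal/mol above the complex of the two partners; C6-C1 is 2.60 Å long (bond order 0.06), N7-C8 is 2.66 Å long (0.05).

Where does the transition state lie? The transition state comes at 29% of the stretch of the path in which the bonds change.

How far have the bond changes come there? Judged by how far the bond changes have come at the transition state, 25% on average (under 40% early, over 60% late), the transition state is early; the per cent of the stretch says where it lies on the way, which is another measure.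

How high is the barrier? The calculation gives a barrier that comes to 18.6 kcal/mol above the complex of the two partners, in electronic energy at B3LYP-D3(BJ)/def2-SVP in the gas phase. Beside it stands a barrier that comes to 20.1 kcal/mol above the complex of the two partners, in electronic energy at ωB97M-V/def2-TZVP//B3LYP-D3(BJ)/def2-SVP in the gas phase.

The path runs in one stage.

Beyond the saddle point, the bonds to read are again C6-C1 and N7-C8. 75% into the stretch of the path in which the bonds change, the electronic energy at B3LYP-D3(BJ)/def2-SVP in the gas phase stands at 18.4 kcal/mol below the complex of the two partners; C6-C1 is 1.66 Å long (bond order 0.91), N7-C8 is 1.90 Å long (0.74).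

From the point at 75% of that stretch the energy has 31.4 kcal/mol yet to fall to the minimum at the product end of the path.

The path has a reaction energy of -49.8 kcal/mol between the minima at the two ends of the path, in electronic energy at B3LYP-D3(BJ)/def2-SVP in the gas phase.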